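`COC(=O)[C:3](C#N)=[N+:9]=[N-:5].C[C:7](C)=[N:4]C(F)(F)F`

Note to self: the bonds to make are C3-C7 and N5-N4, in `COC(=O)[C:3](C#N)=[N+:9]=[N-:5].C[C:7](C)=[N:4]C(F)(F)F>>COC(=O)[C@:3]1(C#N)[N:9]=[N:5][N:4](C(F)(F)F)[C:7]1(C)C`. The step drawn here, read from left to right, is a 1,3-dipolar cycloaddition of a diazo compound to an imine. Partner A is `COC(=O)[C:3](C#N)=[N+:9]=[N-:5]`, which bears C3, N5 and N9, and partner B is `C[C:7](C)=[N:4]C(F)(F)F`, which bears N4 and C7.

C3-N9 drops to a single bond, and C7-N4 drops to a single bond. The drawing shows no bond breaking outright. N9 and N5 are joined by a double bond on both sides of the arrow. Walking round the new ring of five atoms: C3 to N9, N9 to N5, N5 to N4, N4 to C7, C7 back to C3. The diazo end supplies three of those atoms, the imine the other two.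

Now the neighbours. C3 carries the ester group and the cyano group. C7 carries two methyl groups, and N4 carries the trifluoromethyl group. In the product as drawn, C3 is a stereocentre.

Open questions, to take in turn. How long are the new contacts at the saddle point? How far has each one come? Which partner gives electrons? What does it cost to bend each partner into shape? How high is the climb, and where does the step end?

Geometry comes next. The calculation has C3-C7 at 2.04 Å and N5-N4 at 1.99 Å at the transition state. For comparison, the ring has a C3-C7 distance of 1.58 Å at the product end of the path and an N5-N4 distance of 1.37 Å.

Distances are one measure, and bond orders are another. The bond orders are of Wiberg's kind, in the IAO basis and the charges are IAO charges, at B3LYP-D3(BJ)/def2-SVP. The bond order of C3-C7 at the transition state, 0.49, and that of N5-N4, 0.45, are about the same. The bonds already present in the partners come out as C3-N9 with a bond order of 1.02 at the transition state, C7-N4 with a bond order of 1.30 and N9-N5 with a bond order of 2.33. C3-C7 has covered 54% of the way to its product bond order, and N5-N4 has covered 40% of the way to its product bond order. The two forming bonds have made 47% of their change in bond order on average, and the saddle point is central. The path has a single stage.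

Which partner gives electrons? The frontier orbitals come into it here: the gap from the HOMO of partner B to the LUMO of partner A at B3LYP-D3(BJ)/def2-SVP, 4.8 eV, is smaller than the gap from the HOMO of partner A to the LUMO of partner B at B3LYP-D3(BJ)/def2-SVP, 6.2 eV. Charges on the two carbons of the new ring bond are worth writing down as well. C3 starts at -0.15 e on C3 at the reactant end of the path and stands at -0.06 e on C3 at the transition state. C7 starts at 0.26 e on C7 at the reactant end of the path and stands at 0.18 e on C7 at the transition state.

Energies now. Unless something else is named, barriers are counted from the complex of the two partners and given in electronic energy, in the gas phase, at ωB97M-V/def2-TZVP//B3LYP-D3(BJ)/def2-SVP. On the cost of bending, the electronic distortion energy of partner B at B3LYP-D3(BJ)/def2-SVP in the gas phase, 17.5 kcal/mol, is smaller than that of partner A, 34.7 kcal/mol. Set against that cost is an electronic interaction energy of -29.9 kcal/mol between the two distorted partners at the transition state at B3LYP-D3(BJ)/def2-SVP in the gas phase.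

How high is the climb? The calculation gives a barrier of 35.1 kcal/mol in electronic energy above the complex of the two partners at ωB97M-V/def2-TZVP//B3LYP-D3(BJ)/def2-SVP in the gas phase.

Where does the step end? The closed ring comes with a -0.8 kcal/mol reaction energy in electronic energy between the minima at the two ends of the path at ωB97M-V/def2-TZVP//B3LYP-D3(BJ)/def2-SVP in the gas phase.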